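`CC[C:7]#[N+:2][CH2-:8].C/[CH:6]=[N:9]/C`

Let us begin with what stays the same: both reactions use the imine `C/C=N/C`, and in both it takes up the chain C7, N2, C8 of a second molecule. We draw the ethyl reaction on the board: `CC[C:7]#[N+:2][CH2-:8].C/[CH:6]=[N:9]/C>>CC[C:7]1=[N:2][CH2:8][N:9](C)[C@@H:6]1C`. C7-C6 and C8-N9 are the new bonds, C7-N2 drops from a triple to a double bond, and C6-N9 drops to a single bond. The product `CCC1=NCN(C)[C@@H]1C` has a five-membered ring, and the hydrogen member closes a ring of that size too.

What changes is one group, on C7. The ethyl member starts from `[CH2-:8][N+:2]#[C:7]CC`, the hydrogen member from `[CH:7]#[N+:2][CH2-:8]`. The group sits directly on an atom that gains a bond. What does this one change do to the barrier? And what does it do at the transition state, to the two new bonds and to the charge on C7?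

Take the barrier. Unless something else is named, an energy here is an electronic energy at ωB97M-V/def2-TZVP on geometries from B3LYP-D3(BJ)/def2-SVP in the gas phase, and a barrier is counted from the separated molecules. For our pair, the calculation finds that from the hydrogen member to the ethyl member the barrier in electronic energy above the separated molecules at ωB97M-V/def2-TZVP//B3LYP-D3(BJ)/def2-SVP in the gas phase goes down by 1.1 kcal/mol, from 7.8 kcal/mol to 6.7 kcal/mol.

Now the transition states. Bond orders are Wiberg bond orders in the IAO basis and charges are IAO charges, at B3LYP-D3(BJ)/def2-SVP. How do the two new bonds stand against each other? C7-C6 and C8-N9 are about equally far along at the transition state of the hydrogen member, and at the transition state of the ethyl member, C7-C6 and C8-N9 are about equally far along. Where on the path do these saddle points sit? The transition state is early in both members. Next we turn to the imine end of the system. The two members are about the same in the mean share of their change in bond order that the two forming bonds have made, the charge on C6 and the charge on N9, all at the transition state.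

Back on the atom that carries the group, the charge on C7 at the transition state of the hydrogen member, -0.16 e, is more negative than that at the transition state of the ethyl member, 0.01 e. At the far end of the chain, the optimised structures have C8 with a charge of -0.15 e at the transition state of the hydrogen member and C8 with a charge of -0.17 e at the transition state of the ethyl member.

How evenly do the bonds change? The synchronicity at the transition state of the hydrogen member, 0.97, is larger than that at the transition state of the ethyl member, 0.91. And where does the step end? In the calculation, the reaction energy in electronic energy between the separate, relaxed molecules of the two sides at ωB97M-V/def2-TZVP//B3LYP-D3(BJ)/def2-SVP in the gas phase for the hydrogen member, -64.9 kcal/mol, is higher than that for the ethyl member, -67.5 kcal/mol.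

Back to the barriers for a last look: the barrier in electronic energy above the separated molecules at B3LYP-D3(BJ)/def2-SVP in the gas phase for the ethyl member, 4.5 kcal/mol, is lower than that for the hydrogen member, 5.9 kcal/mol.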